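The forecaster in this case could see the structures of the step, the bonds that change, the level and the medium, and it could see no number of the calculation. The step as drawn is `[H]/N=[C:9]([O:2][C:6](=O)O)/[C:3](N)=N\[H]>>[H]/N=[C:3](/N)[C:6](=O)O.N=[C:9]=[O:2]`.

Much can be read off the drawing. In the reactant, C9 carries an imine nitrogen, the oxygen O2 and the carbon C3. C3 carries an amino nitrogen and a second imine nitrogen. O2 links C9 to C6, and C6 bears a carbonyl oxygen and a hydroxyl group. In the products, C3 still holds its two nitrogens and carries C6 in place of C9, with C6 now a carboxylic acid carbon. C9 departs with O2 and its own nitrogen as isocyanic acid. The list of changes is short: the C6-C3 bond forms, the C9-C3 bond breaks, the C6-O2 bond breaks, and C9-O2 rises to a double bond. Two bonds break and one forms. None of these bonds touches a nitrogen, so each nitrogen stays on the carbon that carries it. C6 passes from O2 to C3, and the reacting atoms C3, C9, O2 and C6 form a ring of four atoms at the transition state.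

From these structures the forecaster reasoned that a ring of four atoms would demand extensive reorganisation of the electrons. It thought that an electrophilic C6 and some nucleophilic character at C3 would help the new carbon-carbon bond. It reasoned that the cumulated double bonds developing on C9 would pull the fragmentation forward. The forecaster judged that nothing here would make the process easy. For the geometry the forecaster expected C6-O2 to be substantially stretched at the transition state but not gone. It reasoned that the migrating group would have to stay partly anchored while reaching C3. It expected C9-C3 to be broken to a similar degree and stretched slightly less. It reasoned that loss of the isocyanic acid would trail the transfer of the carboxyl group. The forecaster assumed that breaking and making would be about equally advanced, and that the overall energy change would be modest. It concluded that the transition state should sit central along the path.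

The height of the climb is the natural place to start with the calculation. Throughout this discussion, barriers are counted from the minimum at the reactant end of the path; unless something else is named they are given in electronic energy, in the gas phase, at ωB97M-V/def2-TZVP//B3LYP-D3(BJ)/def2-SVP. Three levels can be set side by side on the same optimised structures: the barrier in electronic energy above the minimum at the reactant end of the path in the gas phase, always with the saddle point and the minima on both sides as optimised at B3LYP-D3(BJ)/def2-SVP, comes to 87.8 kcal/mol at B3LYP-D3(BJ)/def2-SVP, 92.5 kcal/mol at M06-2X/def2-TZVP and 91.2 kcal/mol at ωB97M-V/def2-TZVP. The blind forecast of 45.0 kcal/mol for the barrier in electronic energy above the minimum at the reactant end of the path at ωB97M-V/def2-TZVP//B3LYP-D3(BJ)/def2-SVP in the gas phase was 46.2 kcal/mol too low. The same path carries a reaction energy of -6.2 kcal/mol in electronic energy between the minima at the two ends of the path at ωB97M-V/def2-TZVP//B3LYP-D3(BJ)/def2-SVP in the gas phase.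

The saddle point itself comes next, starting with the two bonds that break. For the bond between the two carbons of the backbone, the optimised structures have a C9-C3 distance of 1.51 Å at the reactant end of the path and a C9-C3 distance of 1.99 Å at the transition state. The forecast of 1.90 Å for C9-C3 was 0.09 Å too short, which counts as a hit. The carbon-oxygen bond that breaks goes from a C6-O2 distance of 1.36 Å at the reactant end of the path to a C6-O2 distance of 1.65 Å at the transition state. The forecast of 2.00 Å for C6-O2 was 0.35 Å too long. The guess that C9-C3 would be stretched slightly less than C6-O2 does not hold: C9-C3 is stretched more. The new bond stands at a C6-C3 distance of 1.86 Å, and the path ends with a C6-C3 distance of 1.52 Å at the product end of the path. Within the ring, C9-C3 at the transition state, 1.99 Å, is longer than C6-C3, 1.86 Å.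

Lengths alone leave open how the electrons are shared out. The bond orders are of Wiberg's kind, in the IAO basis and the charges are IAO charges, at B3LYP-D3(BJ)/def2-SVP. Around the ring the saddle point carries a bond order of 0.49 for C6-C3 at the transition state, a bond order of 0.35 for C9-C3 and a bond order of 0.52 for C6-O2. The link that ends as a double bond has a bond order of 1.33 for C9-O2. Of the two bonds that break, the bond order of C9-C3 at the transition state, 0.35, is smaller than that of C6-O2, 0.52. The departing fragment holds C9 with a charge of 0.32 e at the reactant end of the path and C9 with a charge of 0.47 e at the transition state. Its oxygen appears as O2 with a charge of -0.34 e at the reactant end of the path and O2 with a charge of -0.35 e at the transition state.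

How far has each bond come at the saddle point? C6-C3 has covered 53% of the way to its product bond order, and C6-O2 has covered 49% of the way to its product bond order. C6-C3 and C6-O2 are about equally far along at the transition state. C9-C3 has covered 63% of the way to its product bond order at the transition state. With the breaking of C9-C3 ahead, the guess that loss of the isocyanic acid would trail the transfer of the carboxyl group does not hold. On average the three forming and breaking bonds stand at 55% of their change in bond order, and the calculation gives a synchronicity of 0.92 at the transition state. Along the whole path, the path has a single stage. The blind forecast that the transition state would be central holds: the transition state is central.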